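`C[Se@:5]([CH2:8][C:3](Br)=[CH2:2])=[O:9]`

Exam question: follow this step along its path, and state where its transition state lies and how high its barrier is.

The bonds change in a ring of five atoms: Se5, C8, C3, C2 and O9. The reactant is `C=C(Br)C[Se@@](C)=O` and the product is `C=C(Br)CO[Se]C`; with labels on the reacting atoms, the reaction reads `C[Se@:5]([CH2:8][C:3](Br)=[CH2:2])=[O:9]>>C[Se:5][O:9][CH2:2][C:3](Br)=[CH2:8]`. As drawn, from left to right, this step is a [2,3]-sigmatropic rearrangement of an allylic sulfoxide or selenoxide (the Mislow-Evans type).

In the reactant, Se5 carries a methyl group, a double bond to O9 and a single bond to C8. C8 is a methylene carbon joined to C3, C3 bears the bromine atom, and C3 is double-bonded to the terminal methylene carbon C2. In the product, O9 stands between Se5 and C2, C2 is joined by single bonds to O9 and C3, and the double bond runs from C3 to C8. The five atoms link up as a loop: O9 to Se5, Se5 to C8, C8 to C3, C3 to C2, and C2 back to O9 through the new bond.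

Reading the two sides against each other, C2-O9 is the new bond and C8-Se5 is lost. C3-C8 rises to a double bond, C2-C3 drops to a single bond, and Se5-O9 drops to a single bond. The bromine atom stays on C3 and the methyl group stays on Se5, so neither enters the ring.

The drawing settles which bonds change; the energies come from the calculation. Throughout, the level is B3LYP-D3(BJ)/def2-SVP in the gas phase, the energies are given in electronic energy and a barrier is counted from the minimum at the reactant end of the path, unless something else is named. For the bonds, the bond orders are of Wiberg's kind, in the IAO basis.

Where does the transition state lie? The transition state lies at 44% of the stretch of the path in which the bonds change. The bonds to look at are C2-O9 and C8-Se5: at 44% of the stretch of the path in which the bonds change, the electronic energy at B3LYP-D3(BJ)/def2-SVP in the gas phase is 9.6 kcal/mol above the minimum at the reactant end of the path, with C2-O9 at 2.06 Å (bond order 0.37), C8-Se5 at 2.49 Å (0.43).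

How high is the barrier? The calculation puts it at a 9.6 kcal/mol barrier in electronic energy above the minimum at the reactant end of the path at B3LYP-D3(BJ)/def2-SVP in the gas phase. Beside it stands a 17.4 kcal/mol barrier in electronic energy above the minimum at the reactant end of the path at ωB97M-V/def2-TZVP//B3LYP-D3(BJ)/def2-SVP in the gas phase.

How much of their change in bond order have the forming and breaking bonds made at the transition state? At the transition state the two forming and breaking bonds stand, on average, at 40% of their change in bond order; under 40% counts as early and over 60% as late, so it is central; the per cent of the stretch measures something else, the place on the way. Along the path the bonds change in one stage.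

Then the atoms to look at are again those of C2-O9 and C8-Se5: at 97% of the stretch of the path in which the bonds change, the electronic energy at B3LYP-D3(BJ)/def2-SVP in the gas phase is 8.7 kcal/mol below the minimum at the reactant end of the path, with C2-O9 at 1.45 Å (bond order 0.93), C8-Se5 at 2.96 Å (0.05). The path goes on beyond the point at 97% of that stretch: the energy there is still 9.4 kcal/mol above the minimum at the product end of the path. The calculation finds a reaction energy of -18.1 kcal/mol in electronic energy between the minima at the two ends of the path at B3LYP-D3(BJ)/def2-SVP in the gas phase.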